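The bonds to be made and broken can be read from the labels of `C=N/[CH:1]=[CH:8]\[C:2](=C)[CH:4](O)[CH3:9]>>O[CH:4]=[CH2:9].C=N[CH2:1][CH:8]=[C:2]=C`. In this step a carbon-hydrogen bond forms, a carbon-carbon bond breaks, a carbon-hydrogen bond breaks, two carbon-carbon single bonds become double bonds and a carbon-carbon double bond becomes a single bond; the steps of its class, steps that start from one molecule, taken from two public data sets and computed anew, all share this pattern of bonds between the same elements. The class takes in which changing bonds share an atom and leaves out all else in a structure; in size the members go up to 10 non-hydrogen atoms.

C1-H9 has to be made, and C9-H9 and C4-C2 have to be broken: H9 changes its partner from C9 to C1, and the carbon skeleton parts between C4 and C2. The reactant is a single open-chain alcohol with no formal charge on any atom. C4 bears the hydroxyl group, one hydrogen and the methyl carbon C9, and H9 is one of the three hydrogens on C9. C2 bears a methylene group through a double bond and is linked to C8 through a single bond. C8 and C1 each bear one hydrogen and share a double bond, and C1 also carries the nitrogen of an imine that ends in a methylene carbon. In the step, C4-C9 rises to a double bond, C2-C8 rises to a double bond and C1-C8 drops to a single bond. At the saddle point, C1, C8, C2, C4, C9 and H9 form a ring of six atoms. Two molecules result. One is ethenol, with the new double bond C4-C9. The other is an allene, in which C2 has double bonds to C8 and to its methylene carbon, while C1 now bears two hydrogens, the former H9 among them, beside the imine nitrogen.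

In this class one molecule passes through the saddle point; level, geometries and harmonic frequencies: B3LYP-D3(BJ)/def2-SVP; an ideal gas, 298.15 K, 1 atm; barriers count from the minimum at the reactant end of the path. A free energy of activation holds more than the electronic barrier: the changes in zero-point energy and thermal enthalpy, and the entropy change times minus the temperature. -4.5 kcal/mol: that is the correction of this step, whose barrier is 66.3 kcal/mol in electronic energy and 61.8 kcal/mol in free energy. 41 of this class's steps give a median correction of -3.9 kcal/mol; their middle four fifths span -5.4 kcal/mol to -2.7 kcal/mol; the step told here lies inside that range. With 3.9 kcal/mol taken off, the electronic barrier met the barrier in free energy within 1.5 kcal/mol in at least four of five counted steps; the same serves for a further step of the class. Checked on this step itself: 62.4 kcal/mol from the rule, 61.8 kcal/mol from the calculation, a distance of 0.6 kcal/mol, inside the margin.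

How often such an estimate holds was counted on some computed cases of the class; for further cases it may hold less often.

On the same geometries the more reliable ωB97M-V/def2-TZVP gives this step an electronic barrier of 74.7 kcal/mol.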